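Bonds to make and break in `[H]/N=[C:2](/[CH:7]=[N:5]/[H])[CH:9](NN)[NH2:4]>>N=[C:2]=[CH:7][NH2:5].[H]/[N:4]=[CH:9]/NN`: N5-H4 forms, and N4-H4 and C2-C9 break. In this step, as in every member of its class, a hydrogen-nitrogen bond forms, a carbon-carbon bond breaks, a hydrogen-nitrogen bond breaks, a carbon-carbon single bond becomes a double bond, a carbon-nitrogen single bond becomes a double bond and a carbon-nitrogen double bond becomes a single bond; the members are steps that start from one molecule, all from a public data set and recomputed here. The class takes in which changing bonds share an atom and leaves out all else in a structure; in size the members go up to 10 non-hydrogen atoms. The reactant is one open chain of three carbons, C7, C2 and C9. C7 bears one hydrogen and a double bond to N5, and N5 bears one hydrogen. C2 bears no hydrogen; it has a double bond to an unlabelled imine nitrogen, which carries one hydrogen of its own. C9 is the saturated end of the chain: it bears one hydrogen, a hydrazinyl group and the amino nitrogen N4, whose two hydrogens include H4. At the saddle point the reacting atoms H4, N4, C9, C2, C7 and N5 form a ring of six atoms. Two molecules come out. In one, C7-C2 rises to a double bond, so C2 bears two double bonds, and C7-N5 drops to a single bond, which makes N5 an amino group carrying H4. In the other, C9-N4 rises to a double bond, N4 bears one hydrogen, and C9 bears one hydrogen and the hydrazinyl group. Geometries from B3LYP-D3(BJ)/def2-SVP; on them electronic energies in the gas phase, barriers from the minimum at the reactant end of the path. This step's barrier is 45.9 kcal/mol at M06-2X/def2-TZVP and 47.5 kcal/mol at ωB97M-V/def2-TZVP: it moves by +1.6 kcal/mol. Its class, 46 steps computed alike, has a median of +1.7 kcal/mol for that change, with eight of ten from +1.1 kcal/mol to +2.3 kcal/mol: this step lies inside that span. An estimate for a next step of the class computed alike: its barrier at M06-2X/def2-TZVP and the class's median on top, 0.6 kcal/mol either way, for the barrier at ωB97M-V/def2-TZVP; eight of ten or more of the counted steps bear that out. On this step itself the barrier at M06-2X/def2-TZVP lies 1.6 kcal/mol from the one at ωB97M-V/def2-TZVP; the median added brings it to 47.6 kcal/mol, 0.1 kcal/mol away: within the allowance. The 46 steps counted include this step.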